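`C[B:3](C)[CH2:1]/[CH:5]=[CH:8]/c1ccncc1`

In the reactant, the boron atom B3 carries two methyl groups and the methylene carbon C1, and it has no other neighbour: it is three-coordinate and formally neutral. C1 is bonded to C5, a carbon with one hydrogen. C5 is double-bonded to C8, which also has one hydrogen and carries a pyridine ring, attached at the ring carbon para to the nitrogen. The double bond is drawn with C1 and the pyridine ring trans across it. The reaction as drawn is `C[B:3](C)[CH2:1]/[CH:5]=[CH:8]/c1ccncc1>>C[B:3](C)[C@H:8](c1ccncc1)[CH:5]=[CH2:1]`. As drawn, from left to right, this step is a 1,3-borotropic shift of an allylboron compound.

One bond to boron breaks, one bond to boron forms, and two carbon-carbon bonds change their order, all within the chain of B3, C1, C5 and C8. B3-C1 breaks and B3-C8 forms, so boron ends up attached at the opposite end of the three-carbon unit. C5-C8 drops to a single bond, and C1-C5 rises to a double bond. C5 has the same three neighbours in both structures, C1, C8 and one hydrogen, and it forms no bond to boron. Both methyl groups stay on B3, no hydrogen changes place, and the pyridine nitrogen takes part in none of the bonds that change. New in the product is a terminal vinyl group, with C1 as its methylene end. C8 now bears boron, the pyridine ring, that vinyl group and one hydrogen. These four substituents differ, which makes C8 a stereocentre, drawn with one defined configuration.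

Electronic energies in the gas phase, barriers from the reactant at its lowest located minimum; both levels on geometries from B3LYP-D3(BJ)/def2-SVP. Between B3LYP/def2-SVP and B3LYP-D3(BJ)/def2-SVP this step's barrier moves by -3.0 kcal/mol: from 18.8 kcal/mol to 15.8 kcal/mol. The 131 steps of its class computed alike show -2.2 kcal/mol in the median for that change, eight of ten between -3.0 kcal/mol and -1.4 kcal/mol: this step lies at the lower edge of that span. For a next step of this class computed alike: add the class's median to the barrier at B3LYP/def2-SVP and allow for 0.8 kcal/mol: in eight of ten or more of these steps the sum lay that near the barrier at B3LYP-D3(BJ)/def2-SVP. For this step too the sum came within the allowance: 16.6 kcal/mol, 0.8 kcal/mol from its barrier at B3LYP-D3(BJ)/def2-SVP; with nothing added the two barriers lie 3.0 kcal/mol apart; this step is one of the 131 steps counted.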